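`CC(=O)OC[c:2]1[n:5][n:6][n:7](C)[n:4]1`

The bonds to sort out in this step are C2-N5 and N7-N6, read off `CC(=O)OC[c:2]1[n:5][n:6][n:7](C)[n:4]1>>CC(=O)OC[C:2]#[N+:4][N-:7]C.[N:5]#[N:6]`.

The step drawn here, read from left to right, is a loss of dinitrogen from a 2-substituted tetrazole to a nitrile imine.

Both of those bonds break, and the drawing shows no bond between two atoms that were unbonded on the left. The left side is one molecule, built on a five-membered ring of one carbon and four nitrogens. The ring runs C2, N5, N6, N7, N4 and closes back on C2. N7 carries a methyl group. C2 carries a methylene group, and that methylene is bound to the single-bonded oxygen of an acetate ester. N4, N5 and N6 carry no substituent. The right side is two molecules. One is dinitrogen, made of N5 and N6, the two ring atoms that lay between C2 and N7, and N5-N6 is drawn there as a triple bond. The other is an open chain with C2 joined to N4 and N4 joined to N7. C2-N4 is drawn as a triple bond, and N4 has a formal positive charge. N7 has a formal negative charge, and its only neighbours are N4 and the methyl carbon. The two formal charges cancel, leaving the chain neutral overall.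

All energies are electronic energies in the gas phase; the geometries come from B3LYP-D3(BJ)/def2-SVP and stay the same at both levels; a reaction energy is the difference between the separate, relaxed molecules of the two sides.

At M06-2X/def2-TZVP this step's reaction energy is 23.5 kcal/mol; at ωB97M-V/def2-TZVP it is 26.8 kcal/mol, a shift of +3.3 kcal/mol.

For this class (274 counted steps), shifts run from +3.0 kcal/mol to +5.4 kcal/mol in eight cases of ten, with a median of +3.6 kcal/mol; among those counted, this step lies inside that span.

With a further step of this class in hand, the reaction energy at ωB97M-V/def2-TZVP is estimated as the one at M06-2X/def2-TZVP plus 3.6 kcal/mol; 1.8 kcal/mol is the margin, that span's farthest reach from its median; the margin is on the shift between the two levels alone, not on how accurate either level is.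

Applied to this step, the rule turns 23.5 kcal/mol into 27.1 kcal/mol (plus 3.6 kcal/mol); the value computed at ωB97M-V/def2-TZVP is 26.8 kcal/mol; the difference, 0.3 kcal/mol, is inside the margin.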